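Start with the groups on the reacting atoms, and keep the reaction as drawn in front of you: `N#C[C:1]1=[C:3](C#N)[C@@:11]2(C3CCC3)[CH:7]=[CH:4][C@@H:9]1[CH2:6][CH2:5]2>>N#C[c:1]1[c:3](C#N)[c:11](C2CCC2)[cH:7][cH:4][cH:9]1.[CH2:6]=[CH2:5]`. As drawn, from left to right, this step is a retro-Diels-Alder loss of an alkene from a bicyclooctadiene to an arene.

What sits at the two bridgeheads? C11 carries a cyclobutyl group, and C9 carries a hydrogen atom. The cyclobutyl group is a four-membered ring attached to C11 through one of its carbons, and none of its own bonds changes in this step. What is bonded to C11 and C9 within the bicycle? Three bridges join them. One bridge is the pair C3 and C1, linked by a double bond, and each of these two carbons bears a cyano group; C3 is bonded to C11, and C1 to C9. Another bridge is the pair C7 and C4, also linked by a double bond, with one hydrogen on each carbon; C7 is bonded to C11, and C4 to C9. The remaining bridge is the pair C5 and C6, two methylene carbons joined by a single bond; C5 is bonded to C11, and C6 to C9.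

Which bonds break? Two of them: C11-C5 and C9-C6, the bonds that tie the methylene bridge to the bridgeheads. What becomes of the two methylene carbons? C6-C5 rises to a double bond, and C5 and C6 depart as ethene. And the six carbons left behind? C11-C3, C11-C7, C1-C9 and C9-C4 gain double-bond character, while C3-C1 and C4-C7 give up double-bond character. What is new in the other product is a six-membered arene ring, which bears the two cyano groups on the neighbouring carbons C1 and C3, the cyclobutyl group on C11, and one hydrogen each on C7, C4 and C9.

Both barriers count from the reactant at its lowest located minimum, at B3LYP-D3(BJ)/def2-SVP, with geometries and harmonic frequencies of that level, as an ideal gas at 298.15 K and 1 atm; in this class one molecule passes through the saddle point. The Gibbs free energy of activation is the electronic barrier plus the changes in zero-point energy and thermal enthalpy, plus the entropy term, which is minus the temperature times the change in entropy. A correction of -3.2 kcal/mol leads from 28.8 kcal/mol in electronic energy to 25.6 kcal/mol in free energy. One molecule keeps its translation and nearly all its rotation: the entropy term alone comes to -0.9 kcal/mol. Over 113 counted reactions of the class: a median of -3.0 kcal/mol, -3.4 kcal/mol to -2.7 kcal/mol for four in five; here it lies inside that range. For a further reaction of the class: its electronic barrier less 3.0 kcal/mol, margin 0.4 kcal/mol: enough in at least four of five counted reactions. What the median correction gives here, 25.8 kcal/mol, misses the computed 25.6 kcal/mol by 0.2 kcal/mol: inside the margin.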